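Which groups sit at the reacting atoms of this step, and which bonds change between them?

Look at the groups on the reacting atoms in the drawing: `C[Se@:7](=[O:9])[C@:3]1(c2cccnc2)CC[CH2:5]1>>C[Se:7][OH:9].c1cncc([C:3]2=[CH:5]CC2)c1`. As drawn, from left to right, this step is a selenoxide syn elimination. Take the selenium first: in `C[Se@](=O)C1(c2cccnc2)CCC1`, Se7 carries a methyl group, the doubly bonded O9 and C3. C3 is a member of a cyclobutane ring, and it also bears a pyridyl group. Its ring neighbour C5 is a methylene carbon, and H5 is one of the two hydrogens on C5. Now the changes. H5 passes from C5 to O9: the H5-C5 bond breaks and the H5-O9 bond forms. The C3-Se7 bond breaks as well. C5-C3 rises to a double bond. Se7-O9 drops to a single bond. At the saddle point, the reacting atoms form a ring of five atoms: H5, O9, Se7, C3 and C5. Two molecules leave the step. One is `C[Se:7][OH:9]`, with the methyl group on Se7 and the former H5 on O9. The other is `[CH:5]1=[C:3](c2cccnc2)CC1`, a cyclobutene with the pyridyl group on C3.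

All barriers rest on electronic energies from B3LYP-D3(BJ)/def2-SVP; the structures are the gas-phase ones throughout, and a solvent model is laid on them in single-point calculations; as its zero a barrier has the reactant at its lowest located minimum. In the gas phase this step's barrier is 17.2 kcal/mol; in a conductor-like polarizable continuum model of acetonitrile it is 19.5 kcal/mol, and the shift is +2.3 kcal/mol. Looking at all 134 counted steps of this class, this change of medium moves the barrier by +2.1 kcal/mol in the median; +0.8 kcal/mol to +3.0 kcal/mol covers eight of ten steps; this step is one of the counted; it lies within that span. As for a further step of this class, to get the barrier in the conductor-like model of acetonitrile, add 2.1 kcal/mol to the one in the gas phase, plus or minus 1.3 kcal/mol (so far does the span reach from its median); the margin takes up the spread of the shift: how near a continuum model comes to a real solvent is another matter; with 1.3 kcal/mol of margin on 2.1 kcal/mol, eight cases of ten share the sign of the shift, while its size runs from +0.8 kcal/mol to +3.0 kcal/mol. Worked through for this step, 17.2 kcal/mol plus 2.1 kcal/mol equals 19.3 kcal/mol; computed in the conductor-like model of acetonitrile, the barrier is 19.5 kcal/mol, so that 0.2 kcal/mol lies between the two, inside the margin; the barrier in the gas phase, left as it is, lies 2.3 kcal/mol from the value computed in the conductor-like model of acetonitrile. B3LYP-D3(BJ)/def2-SVP puts this step's gas-phase barrier too low: on the same geometries ωB97M-V/def2-TZVP gives 27.0 kcal/mol.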